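`C/[CH:9]=[CH:5]/[CH2:12][O:7][c:6]1[cH:3][cH:11][c:4](F)[cH:1][cH:8]1>>C[C@H:9]([CH:5]=[CH2:12])[C@H:3]1[C:6](=[O:7])[CH:8]=[CH:1][C:4](F)=[CH:11]1`

`C/[CH:9]=[CH:5]/[CH2:12][O:7][c:6]1[cH:3][cH:11][c:4](C)[cH:1][cH:8]1>>C[C@@H:9]([CH:5]=[CH2:12])[C@@H:3]1[C:6](=[O:7])[CH:8]=[CH:1][C:4](C)=[CH:11]1`

Taken from left to right as drawn, the one reaction is a Claisen-type [3,3]-sigmatropic rearrangement of an allyl vinyl or allyl aryl ether, sulfide or amine and so is the other.

The fluoro member and the methyl member share one set of labelled atoms and one change of bonds. On the left-hand side of each stands an ether: O7 links C12, the methylene end of a butenyl chain with its double bond between C5 and C9, to C6 of a benzene ring. On the right-hand side of each stands a six-membered ring ketone, with O7 as the carbonyl oxygen on C6 and a butenyl chain attached at C3, its terminal double bond between C5 and C12. The right-hand side has the new bond C3-C9; the bond O7-C12 is gone. C6-O7 and C12-C5 each rise to a double bond, and C5-C9 drops to a single bond. In the ring, C3-C6, C3-C11, C6-C8 and C1-C4 each drop to a single bond, C11-C4 and C1-C8 each rise to a double bond, and C3 becomes a saturated ring carbon. The one changed group stands on C4 on both sides: a fluorine atom in the fluoro member, a methyl group in the methyl member. C4 is one end of C11-C4, and two ring bonds separate it from C3, the ring end of the new bond.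

The four numbers rest on the structures optimised at B3LYP-D3(BJ)/def2-SVP, on which the harmonic frequencies are computed at the same level; a difference of 1.0 kcal/mol or less is too close to call; above that, the lower reaction energy is the more negative or less positive one; the reaction energies compared come from the single level B3LYP-D3(BJ)/def2-SVP, for the gas phase; one definition serves both members: right-hand side less left-hand side, taken between the reactant and the product, each at its lowest located minimum; the conditions behind a free energy are an ideal gas at 1 atm for each molecule, and 298.15 K.

The fluoro member's reaction energy in electronic energy amounts to 12.8 kcal/mol, the methyl member's to 11.6 kcal/mol: the methyl member is lower in reaction energy by 1.2 kcal/mol.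

The fluoro member has a reaction energy of 12.4 kcal/mol in free energy, the methyl member one of 12.1 kcal/mol; neither is named as the lower, since 0.3 kcal/mol is too close to call.

On paper, the methyl member's reaction forwards and the fluoro member's backwards add up to an exchange, whose energy is the methyl member's reaction energy less the fluoro member's.

On going from electronic energy to free energy the reaction energy of the fluoro member shifts by -0.4 kcal/mol, the one of the methyl member by +0.5 kcal/mol; the difference reads -1.2 kcal/mol in electronic energy and -0.3 kcal/mol in free energy and so changes by 0.9 kcal/mol.

Within the class (1,477 counted pairs from 1,515 reactions), a pair's difference changes by a median of 0.6 kcal/mol, against 0.7 kcal/mol for a reaction energy alone, both as sizes; in eight pairs out of ten the change is 1.2 kcal/mol or less; for the 1,083 pairs that can be ranked in electronic energy, the ranking in free energy is the same in 939, reversed in none and too close to call in 144; this pair is part of that count.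

For one more pair from the class, estimate the difference in free energy by the one in electronic energy; eight times out of ten the two lie within 1.2 kcal/mol; in 939 of the 1,083 ranked pairs the lower member stays the same; the 0.6 kcal/mol of a difference compares with 0.7 kcal/mol for a reaction energy on its own: larger, though not double; the 1.2 kcal/mol reflects how the differences scatter, not how accurate the harmonic treatment is.

This pair's own difference changes by 0.9 kcal/mol between the two settings, within the rule's 1.2 kcal/mol; the methyl member lies lower in electronic energy, while in free energy no lower member can be named.

How often such an estimate holds was counted on some computed cases of the class; for further cases it may hold less often.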